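`C[CH:9]=[O:8]` and `N[C:2]#[CH:3]` are the two starting molecules of the first reaction. The one labelled C9 and O8 is acetaldehyde: C9 carries a methyl group and one hydrogen, and a double bond joins it to O8. Its partner is a two-carbon alkyne with an amino group at one end: C2 holds the nitrogen, C3 holds one hydrogen, and a triple bond runs between them. Both molecules are open chains, and neither carries a formal charge.

`N[C:7](=[NH2+])[NH:10][O-:4]` and `C[CH3:6]` are the two starting molecules of the second reaction. The one labelled C7 is built around a single carbon with three nitrogens on it. One of these is a plain amino group. One is joined to C7 by a double bond, holds two hydrogens and bears a formal plus charge. The third is N10, which holds one hydrogen and O4, and O4 bears a formal minus charge. The two charges cancel, and the molecule as a whole is neutral. Its partner is ethane, two carbons and six hydrogens with nothing but single bonds. C6 is one of the two carbons, and H6 is one of the hydrogens on it.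

The first reaction ends in `C[CH:9]1[O:8][C:2](N)=[CH:3]1`. Two new bonds link the partners. C9-C3 forms between the aldehyde carbon and the hydrogen-bearing end of the alkyne. O8-C2 forms between the aldehyde oxygen and the alkyne carbon that holds the amino group. C9-O8 drops to a single bond. C2-C3 drops from a triple bond to a double bond. No atom pair bonded at the start has come apart at the end.

The product holds a ring of four atoms: C9, O8, C2 and C3, in that order around the ring, with C2 and C3 joined by the one double bond. The methyl group is still on C9, the amino group is still on C2, and C3 and C9 each keep their hydrogen. What was not there at the start is the ring itself, an oxygen with two carbons on it, and an amino group on a carbon-carbon double bond.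

The second reaction ends in `C[CH2:6][C:7](N)(N)[NH:10][OH:4]`. C7-C6 forms, and it joins an ethane carbon to the central carbon of the three-nitrogen molecule. C6-H6 breaks. O4-H6 forms, which puts the hydrogen from ethane on the oxygen. Two bonds are new here and one is lost, and the lost one is a carbon-hydrogen bond of ethane.

The double bond from C7 to the charged nitrogen is drawn as a single bond in the product, and that nitrogen stands as a neutral amino group. O4 has lost its minus charge and is now part of a hydroxyl group on N10. C7 ends with four single bonds: one to C6, two to amino groups and one to N10. C6 and its methyl group are an ethyl group on C7. The product has no ring and no formal charge. What was not there at the start is a carbon-carbon bond between the partners and a hydroxyl group on nitrogen.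

Read side by side, the two drawings have several things in common. Each takes two neutral molecules to one neutral molecule. Two bonds form in each, and each of those bonds runs from an atom of one partner to an atom of the other. Each has a new carbon-carbon bond and a new bond to an oxygen. In each, a carbon that starts with a double bond to oxygen or nitrogen ends with single bonds alone.

They part in other places. The first reaction closes a ring, and the second keeps an open chain. The first has two partners that each hold a multiple bond; in the second, ethane holds single bonds alone. The first starts from uncharged atoms throughout, the second from a molecule with a plus and a minus on separate atoms. The first has six atoms other than hydrogen, the second seven. The bonds to hydrogen can be counted off the drawings: four in acetaldehyde and three in the alkyne, five in the three-nitrogen molecule and six in ethane. Every hydrogen of the first reaction stays on the atom that held it, and one hydrogen of the second reaction changes atoms.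

Across the two drawings, in the second reaction a hydrogen is among the atoms whose bonds form or break, in the first reaction none is; both start from two molecules and end as one; the two are paired because their electronic barriers lie within 5.0 kcal/mol, their heavy atoms within three, they share no molecule and are not of one class.

The level is ωB97M-V/def2-TZVP on geometries from B3LYP-D3(BJ)/def2-SVP in the gas phase throughout; each barrier is counted from the separated molecules. Temperature 298.15 K; zero-point and thermal terms from a frequency calculation at B3LYP-D3(BJ)/def2-SVP.

The barrier of the first reaction, kind by kind, in kcal/mol: 32.5 (electronic energy), 33.7 (with zero-point energy), 32.6 (enthalpy), 45.2 (free energy, harmonic, 1 atm), 43.4 (free energy, low modes after Grimme, 1 M).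

The barrier of the second reaction, kind by kind, in kcal/mol: 37.5 (electronic energy), 36.9 (with zero-point energy), 36.1 (enthalpy), 47.8 (free energy, harmonic, 1 atm), 46.0 (free energy, low modes after Grimme, 1 M).

Each reaction as drawn joins its two partners into a single product. At 298.15 K a move of the standard state from 1 atm to 1 M takes 1.9 kcal/mol (RT ln 24.46) off both free-energy barriers: two molecules become one saddle point in each reaction. Apart from the standard state, the last step moves the first reaction's barrier by +0.1 and the second's by +0.1 kcal/mol: the low modes' treatment after Grimme.

In electronic energy the second reaction's barrier is the higher by 5.0 kcal/mol, in free energy (low modes after Grimme, 1 M) by 2.6 kcal/mol: the gap has shrunk by 2.4 kcal/mol. Zero-point energy gives +1.8, the step to enthalpy -0.3, the step to free energy +0.9 and the last step 0.0 kcal/mol to the first reaction's barrier less the second's: in sum +2.4 kcal/mol, from -5.0 kcal/mol in electronic energy to -2.6 kcal/mol in free energy (low modes after Grimme, 1 M); a plus raises the first reaction's barrier against the second's. No other step moves the gap as far as zero-point energy does; in 57 of every 100 pairs of this kind (a hydrogen at the changing bonds in one reaction alone; both from two molecules to one) drawn as this one is, computed alike, in which one step leads at all, the same step leads. Adding zero-point energy moves the second reaction's barrier by -0.6 and the first reaction's by +1.2 kcal/mol: the second reaction's step is the lower by 1.8 kcal/mol.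

As drawn, C6-H6 sits on the ethane partner, at the carbon that then bonds to C7, and its hydrogen is the one that ends up on O4. In the calculation, above 2,500 cm-1 the first reaction has seven modes in the two separate molecules and seven at the saddle point, the second eleven and ten; in both the first count equals the number of bonds to hydrogen atoms; C6-H6, the one bond to hydrogen that breaks in the second reaction, stands beside one such mode that is missing at its saddle point; the first reaction has no bond to hydrogen that breaks and keeps every such mode.

With the bonds to hydrogen in both reactions set apart from everything else, of the two zero-point steps the modes above 2,500 cm-1 give -1.0 in the first reaction and -4.3 kcal/mol in the second, 3.3 kcal/mol apart, the lower in the second reaction; all other modes together give +2.2 in the first and +3.7 kcal/mol in the second.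

The ethane partner brings the one hydrogen at the changing bonds of these two drawings, and in this pair, as in 67 of 100 of its kind, the lower zero-point step is that of the reaction with a hydrogen among the atoms whose bonds form or break; here every pair of the kind is counted, whichever step leads, and only the two zero-point steps are compared. The modes above 2,500 cm-1 are the stretches of the bonds to hydrogen; in the second reaction the hydrogen whose bond breaks has no such stretch at the saddle point, and that stretch's zero-point energy comes off the barrier; the modes above 2,500 cm-1 put 3.3 kcal/mol between the two zero-point steps, and all other modes together take back 1.5 kcal/mol of it.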